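`CC(=O)N(C)[CH2:7][C:5](=O)[CH:6]=[N+:4]=[N-:1]`

Let us begin with the bonds on the board. C7-C6 forms. C7-C5 breaks, and C6-N4 breaks. C5-C6 rises to a double bond, and N4 and N1 leave as `N#N`, with a triple bond between them.

Here is the reactant, `CC(=O)N(C)[CH2:7][C:5](=O)[CH:6]=[N+:4]=[N-:1]`. C7 is the methylene carbon on the amide nitrogen, C5 carries the carbonyl oxygen, and C6 carries the two nitrogen atoms. In the product `CC(=O)N(C)[CH2:7][CH:6]=[C:5]=O`, C7 stands on C6, and C5 sits between C6 and its oxygen with a double bond on each side. The step drawn here, read from left to right, is a Wolff rearrangement.

The saddle point and the minima on both sides were optimised at B3LYP-D3(BJ)/def2-SVP, and every other level is a single point on those geometries. So we have two open questions. How high is this saddle point, and how far does that number differ from level to level?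

Energies are given in electronic energy at B3LYP-D3(BJ)/def2-SVP in the gas phase, unless something else is named, and a barrier is counted from the reactant at its lowest located minimum.

We start the column with the geometry's own level, where the calculation has a barrier in electronic energy above the reactant at its lowest located minimum at B3LYP-D3(BJ)/def2-SVP in the gas phase that comes to 44.8 kcal/mol. The next entry on the board is a barrier in electronic energy above the reactant at its lowest located minimum at B3LYP/6-31G(d)//B3LYP-D3(BJ)/def2-SVP in the gas phase that comes to 42.3 kcal/mol. Beside it, in the same basis set, we write a barrier in electronic energy above the reactant at its lowest located minimum at M06-2X/6-31G(d)//B3LYP-D3(BJ)/def2-SVP in the gas phase that comes to 43.3 kcal/mol. Keeping that name and taking the other basis set, we have a barrier in electronic energy above the reactant at its lowest located minimum at M06-2X/def2-TZVP//B3LYP-D3(BJ)/def2-SVP in the gas phase that comes to 41.4 kcal/mol. The remaining single point, in that basis set, is a barrier in electronic energy above the reactant at its lowest located minimum at ωB97X-D/def2-TZVP//B3LYP-D3(BJ)/def2-SVP in the gas phase that comes to 42.6 kcal/mol.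

Now for the two ends of the step: what separates `CC(=O)N(C)CC(=O)C=[N+]=[N-]` on the left from `CC(=O)N(C)CC=C=O` and `N#N` on the right? At the geometry's own level we note a reaction energy in electronic energy between the separate, relaxed molecules of the two sides at B3LYP-D3(BJ)/def2-SVP in the gas phase that comes to -20.9 kcal/mol. The single points that share a basis set give a reaction energy in electronic energy between the separate, relaxed molecules of the two sides at B3LYP/6-31G(d)//B3LYP-D3(BJ)/def2-SVP in the gas phase that comes to -25.7 kcal/mol and a reaction energy in electronic energy between the separate, relaxed molecules of the two sides at M06-2X/6-31G(d)//B3LYP-D3(BJ)/def2-SVP in the gas phase that comes to -27.5 kcal/mol. The remaining two entries are a reaction energy in electronic energy between the separate, relaxed molecules of the two sides at M06-2X/def2-TZVP//B3LYP-D3(BJ)/def2-SVP in the gas phase that comes to -31.5 kcal/mol and a reaction energy in electronic energy between the separate, relaxed molecules of the two sides at ωB97X-D/def2-TZVP//B3LYP-D3(BJ)/def2-SVP in the gas phase that comes to -29.8 kcal/mol.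

That leaves the barrier column, and we now set the single points on those geometries against the geometry's own level, in the order we wrote them. We take the entry at the top of the single points: in electronic energy in the gas phase, the change from B3LYP-D3(BJ)/def2-SVP to B3LYP/6-31G(d)//B3LYP-D3(BJ)/def2-SVP lowers the barrier, counted from the reactant at its lowest located minimum, by 2.4 kcal/mol. Its neighbour in the same basis set comes next: in electronic energy in the gas phase, the change from B3LYP-D3(BJ)/def2-SVP to M06-2X/6-31G(d)//B3LYP-D3(BJ)/def2-SVP lowers the barrier, counted from the reactant at its lowest located minimum, by 1.4 kcal/mol. We keep that name and take the other basis set: in electronic energy in the gas phase, the change from B3LYP-D3(BJ)/def2-SVP to M06-2X/def2-TZVP//B3LYP-D3(BJ)/def2-SVP lowers the barrier, counted from the reactant at its lowest located minimum, by 3.4 kcal/mol. One entry remains on the board: in electronic energy in the gas phase, the change from B3LYP-D3(BJ)/def2-SVP to ωB97X-D/def2-TZVP//B3LYP-D3(BJ)/def2-SVP lowers the barrier, counted from the reactant at its lowest located minimum, by 2.2 kcal/mol.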